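What sits on and next to the reacting atoms in `CN(C)[C:4]([O:3][CH2:5][C:2](C)=[CH2:1])=[S:9]>>CN(C)[C:4](=[O:3])[S:9][CH2:1][C:2](C)=[CH2:5]`? C4 carries a dimethylamino group, and it is joined to S9 by a double bond and to O3 by a single bond. O3 bears the methylene carbon C5, and C5 is joined to C2. C2 carries a methyl group and is double-bonded to C1, a terminal methylene.

The step drawn here, read from left to right, is a concerted [3,3] rearrangement of an O-allylic thiono compound to the S-allylic thiolo compound.

Which bonds change between these atoms? S9-C1 forms and O3-C5 breaks. C4-O3 rises to a double bond and S9-C4 drops to a single bond. C5-C2 rises to a double bond and C2-C1 drops to a single bond.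

What is new in the product? O3 now stands on C4 alone, as a carbonyl oxygen. S9 links C4 to C1, which is now a methylene carbon bonded to sulfur. C5 is now the terminal methylene.

Electronic energies in the gas phase, barriers from the reactant at its lowest located minimum; both levels on geometries from B3LYP-D3(BJ)/def2-SVP.

From M06-2X/def2-TZVP to ωB97M-V/def2-TZVP this step's barrier goes from 34.4 kcal/mol to 33.4 kcal/mol: by -1.0 kcal/mol.

Among the 201 steps of its class computed alike the median move is -1.1 kcal/mol; between -1.5 kcal/mol and -0.6 kcal/mol lie eight of ten: this step lies inside that span.

For a next step of this class computed alike, add the class's median to its barrier at M06-2X/def2-TZVP and allow 0.5 kcal/mol either way for the barrier at ωB97M-V/def2-TZVP: the sum lay that near in eight of ten or more of the steps counted.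

If nothing is added, this step's barrier at M06-2X/def2-TZVP is 1.0 kcal/mol off the one at ωB97M-V/def2-TZVP; with the median added the sum reads 33.3 kcal/mol and misses by 0.1 kcal/mol: within the allowance.

This step is itself among the 201 steps counted.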